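I start from the drawing: `COC(=O)[N+:5](=[O:7])[O-:2].CO[CH:3]=[CH2:6]>>COC(=O)[N:5]1[O:7][CH2:6][C@H:3](OC)[O:2]1`. On the left, N5 carries O7, O2 and the carbon of an ester group. N5 bears the formal positive charge and O2 the formal negative one. In the alkene, C3 bears a methoxy group and one hydrogen, and C6 is a methylene end. On the right, N5, O7, C6, C3 and O2 sit in one ring of five atoms. The ester group stays on N5 and the methoxy group stays on C3. So O7-C6 is a new bond and O2-C3 is a new bond. C6-C3 drops to a single bond, and O7-N5 drops to a single bond. No bond breaks in the drawing.

As drawn, from left to right, this step is a 1,3-dipolar cycloaddition of a nitro compound to an alkene.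

Now the questions. How high is the saddle point of this step? When I say "the barrier", which number do I mean, given that one saddle point carries several kinds of energy? And where does the step end? I take them in that order, one kind of energy at a time.

I need an energy now, and I fix the convention here: unless something else is named, an energy here is an electronic energy at ωB97M-V/def2-TZVP on geometries from B3LYP-D3(BJ)/def2-SVP in the gas phase, and a barrier is counted from the separated molecules. The calculation puts the saddle point at a 19.3 kcal/mol barrier in electronic energy above the separated molecules at ωB97M-V/def2-TZVP//B3LYP-D3(BJ)/def2-SVP in the gas phase.

That is my starting number. The structures stay as they are from here on, and the kind of energy is the one thing I change.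

I take the next kind on my list. For this step I write down a 20.5 kcal/mol barrier in electronic energy with zero-point energy above the separated molecules at ωB97M-V/def2-TZVP//B3LYP-D3(BJ)/def2-SVP in the gas phase.

Enthalpy is the next kind on my list. Here I note a 19.7 kcal/mol barrier in enthalpy above the separated molecules at ωB97M-V/def2-TZVP//B3LYP-D3(BJ)/def2-SVP in the gas phase.

Now free energy, with every vibration treated as harmonic. This step has a 34.3 kcal/mol barrier in free energy (harmonic, 1 atm) above the separated molecules at ωB97M-V/def2-TZVP//B3LYP-D3(BJ)/def2-SVP in the gas phase.

What happens once the low modes get their own treatment? The same saddle point then stands at a 34.1 kcal/mol barrier in free energy (low modes after Grimme, 1 atm) above the separated molecules at ωB97M-V/def2-TZVP//B3LYP-D3(BJ)/def2-SVP in the gas phase.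

One choice remains on my list. The standard state of a free energy is the reference condition at which each species is counted: a fixed pressure for a gas, a fixed concentration for a dissolved substance.

I change that reference and go back to the harmonic vibrations. I now have a 32.4 kcal/mol barrier in free energy (harmonic, 1 M) above the separated molecules at ωB97M-V/def2-TZVP//B3LYP-D3(BJ)/def2-SVP in the gas phase.

Then the low modes again, with the same reference. My last barrier is a 32.2 kcal/mol barrier in free energy (low modes after Grimme, 1 M) above the separated molecules at ωB97M-V/def2-TZVP//B3LYP-D3(BJ)/def2-SVP in the gas phase.

That leaves the end of the step, the ring on the right of the drawing. The step reaches it with a -19.0 kcal/mol reaction energy in electronic energy between the minima at the two ends of the path at ωB97M-V/def2-TZVP//B3LYP-D3(BJ)/def2-SVP in the gas phase. From the geometry method itself I write down a -11.6 kcal/mol reaction energy in electronic energy between the minima at the two ends of the path at B3LYP-D3(BJ)/def2-SVP in the gas phase.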